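Reading the groups off the drawing, `[H]/N=C\[C:1](=N\[H])[CH2:3]C.[NH3:7]>>C[CH3:3].[H]/N=C\[C:1](=N\[H])[NH2:7]`, C1 is an imine carbon: it bears a doubly bound nitrogen with one hydrogen, a neighbouring imine group whose carbon carries one hydrogen, and an ethyl group, attached through its methylene carbon C3. The class of this step gathers steps that start from two molecules, drawn from a public data set and recomputed alike, in each of which, as here, a carbon-hydrogen bond forms, a carbon-nitrogen bond forms, a carbon-carbon bond breaks and a hydrogen-nitrogen bond breaks. Membership goes by the changing bonds and by which of them share an atom, not by what else the molecules bear; the largest member has 10 non-hydrogen atoms. C3 bears two hydrogens and a methyl group besides its bond to C1. The partner is ammonia, `[NH3:7]`: N7 with three hydrogens, one of them H7. Across the step the C3-C1 bond breaks and the H7-N7 bond breaks. H7 goes to C3, where the C3-H7 bond forms, and N7 goes to C1, where the C1-N7 bond forms. At the saddle point the reacting atoms C1, C3, H7 and N7 form a ring of four atoms, linked round in that sequence. The new bonds give ethane, `C[CH3:3]`, with H7 as the third hydrogen on C3, and `[H]/N=C\[C:1]([NH2:7])=N\[H]`, where C1 now bears an amino group, N7 with its two remaining hydrogens, in the position the ethyl group held. Geometries from B3LYP-D3(BJ)/def2-SVP; on them electronic energies in the gas phase, barriers from the separated molecules. From B3LYP-D3(BJ)/def2-SVP to ωB97M-V/def2-TZVP this step's barrier goes from 76.2 kcal/mol to 84.8 kcal/mol: by +8.6 kcal/mol. For that change the class's median is +7.3 kcal/mol over 90 steps computed alike; eight of ten lie between +3.6 kcal/mol and +8.7 kcal/mol; this step lies inside that span. For a next step of this class computed alike, add the class's median to its barrier at B3LYP-D3(BJ)/def2-SVP and allow 3.7 kcal/mol either way for the barrier at ωB97M-V/def2-TZVP: it held in eight of ten or more of these steps. This step's own barriers, 76.2 kcal/mol at B3LYP-D3(BJ)/def2-SVP and 84.8 kcal/mol at ωB97M-V/def2-TZVP, differ by 8.6 kcal/mol; adding the median gives 83.5 kcal/mol and leaves 1.3 kcal/mol: within the allowance. This step belongs to the 90 steps counted.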